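`C[C@:4](N)([O:2]N)[CH2:6][CH3:3]`

The drawn step, with a methyl group and an amino group on the reacting carbon C4: `C[C@:4](N)([O:2]N)[CH2:6][CH3:3]>>C[C:4](N)([CH3:3])[CH2:6][O:2]N`. The steps classed with this one are steps that start from one molecule, taken from two public data sets and computed anew; they share one pattern of bonds with it: a carbon-carbon bond forms, a carbon-oxygen bond forms, a carbon-carbon bond breaks and a carbon-oxygen bond breaks. For the class it counts which bonds change and which of them share an atom, nothing else in the molecule; no member has more than 10 non-hydrogen atoms.

Reactant: `[CH3:3][CH2:6][C@@:4](C)(N)[O:2]N` is an open chain, and C4 is the one carbon drawn with a configuration. Its four substituents all differ: the methyl group, the amino group, O2 and the methylene carbon C6. O2 links C4 to another nitrogen, an amino group bonded to oxygen, which makes the whole substituent an aminooxy group. C6 bears two hydrogens and the methyl carbon C3, and the two carbons make up an ethyl group on C4.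

Four bonds change, all among C4, O2, C6 and C3. C4-O2 breaks and C6-O2 forms, which carries O2 from C4 over to C6. C6-C3 breaks and C4-C3 forms, which carries C3 the opposite way. At the saddle point the reacting atoms form a ring of four atoms.

In the product `C[C:4]([CH3:3])(N)[CH2:6][O:2]N`, C4 bears two methyl groups, one of them C3, and the drawing marks no configuration there. C6 is now a methylene carbon bearing O2.

The geometries come from B3LYP-D3(BJ)/def2-SVP; the barriers, electronic energies in the gas phase, count from the minimum at the reactant end of the path. The barrier of this step: 88.1 kcal/mol at B3LYP/def2-SVP; 87.5 kcal/mol at B3LYP-D3(BJ)/def2-SVP; the move, -0.6 kcal/mol. Among the 95 steps of its class computed alike the median move is -0.6 kcal/mol; between -1.2 kcal/mol and 0.0 kcal/mol lie eight of ten: this step lies inside that span. Take the barrier at B3LYP/def2-SVP of a next step computed alike and add the median of its class; the barrier at B3LYP-D3(BJ)/def2-SVP should lie within 0.6 kcal/mol of that: it held in eight of ten or more of these steps. On this step itself the barrier at B3LYP/def2-SVP lies 0.6 kcal/mol from the one at B3LYP-D3(BJ)/def2-SVP; the median added brings it to 87.5 kcal/mol, 0.0 kcal/mol away: within the allowance. This step is itself among the 95 steps counted.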